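I start at the reactant end, with every bond still as drawn. The molecule is `C[CH:5]([C:4](O)=[O:1])[CH:9](O)[OH:2]`. C5 carries a methyl group, the acid carbon C4 and the carbon C9. C4 has its carbonyl oxygen O1 and a hydroxyl group. C9 has two hydroxyl groups, and one of them is O2 with the hydrogen H2.

Now the products. They are `O[CH:9]=[O:2]` and `C[CH:5]=[C:4](O)[OH:1]`. I compare them with the reactant, bond by bond. O2-H2 breaks. O1-H2 forms. C9-C5 breaks, and the molecule falls into two parts. C9-O2 rises to a double bond. C5-C4 rises to a double bond. C4-O1 drops to a single bond. I trace the reacting atoms round: O1, C4, C5, C9, O2, H2 and back to O1. That is a ring of six atoms at the transition state.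

What is open? Where on the path does the transition state lie? How high is the barrier? Does H2 leave O2 and reach O1 in one motion, or does one of these two changes come first? What does the carbon-carbon bond look like at each point where I stop?

Two conventions, and then I walk. For the bonds, bond orders are Wiberg bond orders in the IAO basis. For the energies, barriers are counted from the minimum at the reactant end of the path; unless something else is named they are given in electronic energy, in the gas phase, at B3LYP-D3(BJ)/def2-SVP.

I make a stop in the middle of the stretch. There I want to see where H2 stands between its two oxygens, and how long C9-C5 is. The computed path says that at 49% of the stretch of the path in which the bonds change the electronic energy at B3LYP-D3(BJ)/def2-SVP in the gas phase is 33.5 kcal/mol above the minimum at the reactant end of the path, with O1-H2 at 1.22 Å (bond order 0.40), O2-H2 at 1.19 Å (0.46), C9-C5 at 2.09 Å (0.47).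

Next, the position of the saddle point itself. In the calculation, the transition state lies at 54% of the stretch of the path in which the bonds change. The climb to it comes out as a barrier of 34.5 kcal/mol in electronic energy above the minimum at the reactant end of the path at B3LYP-D3(BJ)/def2-SVP in the gas phase. A single-point energy on the same geometry yields a barrier of 40.0 kcal/mol in electronic energy above the minimum at the reactant end of the path at ωB97M-V/def2-TZVP//B3LYP-D3(BJ)/def2-SVP in the gas phase.

Now the question on the hydrogen. It has an old partner, O2, and a new one, O1. The verdict of the calculation is that along the path O1-H2 and O2-H2 change together.

I go on to the product end. What is there to look at? The distance between the two fragments across C9 and C5, the place of the former H2 on O1, and what is left of its tie to O2. I also want the energy there, counted from the same minimum. Close to the end of the stretch, at 98% of the stretch of the path in which the bonds change the electronic energy at B3LYP-D3(BJ)/def2-SVP in the gas phase is 28.4 kcal/mol above the minimum at the reactant end of the path, with O1-H2 at 0.99 Å (bond order 0.74), O2-H2 at 1.69 Å (0.11), C9-C5 at 2.57 Å (0.08).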